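Look at what is drawn: `Clc1ccc([N:5]=[N+:7]=[N-:4])cc1.C/[CH:3]=[CH:2]\OC(F)(F)F>>C[C@@H:3]1[N:5](c2ccc(Cl)cc2)[N:7]=[N:4][C@@H:2]1OC(F)(F)F`. On the azide, N5 carries the para-chlorophenyl ring, N7 stands between N5 and N4, and N4 is the free end. On the alkene, C2 carries the trifluoromethoxy group through its oxygen, and C3 carries a methyl group. Two bonds form, N5-C3 and N4-C2, and a five-membered ring closes from C2, C3, N4, N7 and N5. As drawn, from left to right, this step is a 1,3-dipolar cycloaddition of an azide to an alkene.

What would you expect from these structures alone? The forecaster reasoned that the oxygen on C2 would push electron density onto C3. It expected the trifluoromethyl group on that oxygen to weaken this push strongly. The forecaster judged that the alkene would be only modestly activated. It expected the chlorine on the ring to help a little. The forecaster concluded that the barrier should lie above that of a typical activated enol ether and below that of a plain internal alkene. For the reaction energy, the forecaster reasoned that two pi bonds would be traded for two sigma nitrogen-carbon bonds. It expected the lost conjugation between azide and ring to temper that gain. The step should still run downhill in electronic energy.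

So how high is the climb? Unless something else is named, barriers are counted from the complex of the two partners and given in electronic energy, in the gas phase, at ωB97M-V/def2-TZVP//B3LYP-D3(BJ)/def2-SVP. The calculation arrives at a barrier that comes to 28.0 kcal/mol above the complex of the two partners, in electronic energy at ωB97M-V/def2-TZVP//B3LYP-D3(BJ)/def2-SVP in the gas phase. The blind forecast of 21.0 kcal/mol for the barrier in electronic energy above the complex of the two partners at ωB97M-V/def2-TZVP//B3LYP-D3(BJ)/def2-SVP in the gas phase turned out 7.0 kcal/mol too low.

Is that the only number you can quote for this saddle point? Bring in zero-point energy and you reach a barrier that comes to 28.1 kcal/mol above the complex of the two partners, in electronic energy with zero-point energy at ωB97M-V/def2-TZVP//B3LYP-D3(BJ)/def2-SVP in the gas phase. Enthalpy comes next, with a barrier that comes to 27.0 kcal/mol above the complex of the two partners, in enthalpy at ωB97M-V/def2-TZVP//B3LYP-D3(BJ)/def2-SVP in the gas phase. Free energy brings a barrier that comes to 29.9 kcal/mol above the complex of the two partners, in free energy (harmonic, 1 atm) at ωB97M-V/def2-TZVP//B3LYP-D3(BJ)/def2-SVP in the gas phase.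

What does the treatment of low modes after Grimme do? It places each vibration's entropy between that of a harmonic oscillator and that of a free rotor, the softer the vibration the closer to the rotor, while all other terms stay harmonic. With that treatment you find a barrier that comes to 29.3 kcal/mol above the complex of the two partners, in free energy (low modes after Grimme, 1 atm) at ωB97M-V/def2-TZVP//B3LYP-D3(BJ)/def2-SVP in the gas phase. Now switch the standard state. The harmonic route leaves you with a barrier that comes to 29.9 kcal/mol above the complex of the two partners, in free energy (harmonic, 1 M) at ωB97M-V/def2-TZVP//B3LYP-D3(BJ)/def2-SVP in the gas phase. The route through the low modes leaves you with a barrier that comes to 29.3 kcal/mol above the complex of the two partners, in free energy (low modes after Grimme, 1 M) at ωB97M-V/def2-TZVP//B3LYP-D3(BJ)/def2-SVP in the gas phase.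

Now keep the geometries and change the method. One set of structures, the saddle point and the minima on both sides as optimised at B3LYP-D3(BJ)/def2-SVP, gives a barrier in electronic energy above the complex of the two partners in the gas phase of 23.9 kcal/mol at B3LYP-D3(BJ)/def2-SVP, 27.9 kcal/mol at M06-2X/6-311+G(d,p), 30.0 kcal/mol at M06-2X/def2-TZVP, 24.3 kcal/mol at PBE0-D3(BJ)/def2-TZVP and 28.0 kcal/mol at ωB97M-V/def2-TZVP. How far does each method move the barrier from where the geometries began? Going from B3LYP-D3(BJ)/def2-SVP to M06-2X/6-311+G(d,p)//B3LYP-D3(BJ)/def2-SVP, in electronic energy in the gas phase, raises the barrier, counted from the complex of the two partners, by 4.0 kcal/mol. Likewise, going from B3LYP-D3(BJ)/def2-SVP to M06-2X/def2-TZVP//B3LYP-D3(BJ)/def2-SVP, in electronic energy in the gas phase, raises the barrier, counted from the complex of the two partners, by 6.1 kcal/mol. Finally, going from B3LYP-D3(BJ)/def2-SVP to PBE0-D3(BJ)/def2-TZVP//B3LYP-D3(BJ)/def2-SVP, in electronic energy in the gas phase, moves the barrier, counted from the complex of the two partners, by 0.4 kcal/mol: the two values count as about the same.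

And where does the step lead? The path ends at the triazoline ring of `C[C@H]1[C@@H](OC(F)(F)F)N=NN1c1ccc(Cl)cc1`. One method shows a -17.9 kcal/mol reaction energy between the minima at the two ends of the path, in electronic energy at B3LYP-D3(BJ)/def2-SVP in the gas phase. The other shows a -23.2 kcal/mol reaction energy between the minima at the two ends of the path, in electronic energy at ωB97M-V/def2-TZVP//B3LYP-D3(BJ)/def2-SVP in the gas phase. The blind forecast of -27.0 kcal/mol for the reaction energy in electronic energy between the minima at the two ends of the path at ωB97M-V/def2-TZVP//B3LYP-D3(BJ)/def2-SVP in the gas phase turned out 3.8 kcal/mol too low.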